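Step to sort out: `Cl/[CH:5]=[CH:7]/[CH:3]=[CH2:2].N#Cc1cccc([CH:1]=[O:4])c1>>N#Cc1cccc([C@@H:1]2[C@H:5](Cl)[CH:7]=[CH:3][CH2:2][O:4]2)c1`. The bonds to make are C5-C1 and C2-O4: C5-C1 forms between the chlorine-bearing end of the diene and the aldehyde carbon, and C2-O4 forms between the methylene end and the aldehyde oxygen. No atom leaves either molecule. Three drawn double bonds go instead: C1-O4 drops to a single bond, C5-C7 drops to a single bond, and C3-C2 drops to a single bond. C7-C3, drawn single in the reactant, rises to a double bond. The product ring has six members, C1, C5, C7, C3, C2 and O4, with chlorine on C5 and the benzene ring with its cyano group on C1.

The step drawn here, read from left to right, is a hetero-Diels-Alder reaction of a diene with a heterodienophile.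

The saddle point here is the endo one, and its reacting atoms form a ring of six atoms. How high is it? And which number is "the barrier" anyway: what does the kind of energy do to it, and what does the choice of zero do?

My convention for these notes: unless the sentence names something else, read every energy as electronic energy at ωB97M-V/def2-TZVP on geometries from B3LYP-D3(BJ)/def2-SVP in the gas phase and every barrier as measured from the separated molecules. On that footing the calculation gives a 23.7 kcal/mol barrier at ωB97M-V/def2-TZVP//B3LYP-D3(BJ)/def2-SVP in the gas phase, in electronic energy, above the separated molecules.

Now walk through the kinds of energy. Adding zero-point energy brings a 25.7 kcal/mol barrier at ωB97M-V/def2-TZVP//B3LYP-D3(BJ)/def2-SVP in the gas phase, in electronic energy with zero-point energy, above the separated molecules. Enthalpy comes next, with a 24.7 kcal/mol barrier at ωB97M-V/def2-TZVP//B3LYP-D3(BJ)/def2-SVP in the gas phase, in enthalpy, above the separated molecules. For free energy, the harmonic treatment has a 39.3 kcal/mol barrier at ωB97M-V/def2-TZVP//B3LYP-D3(BJ)/def2-SVP in the gas phase, in free energy (harmonic, 1 atm), above the separated molecules. Handling the low modes after Grimme gives a 40.2 kcal/mol barrier at ωB97M-V/def2-TZVP//B3LYP-D3(BJ)/def2-SVP in the gas phase, in free energy (low modes after Grimme, 1 atm), above the separated molecules.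

Remember what the standard state is: for dissolved species, it is the fixed concentration of each species at which a free energy is quoted. Switching the harmonic number to that reference gives a 37.4 kcal/mol barrier at ωB97M-V/def2-TZVP//B3LYP-D3(BJ)/def2-SVP in the gas phase, in free energy (harmonic, 1 M), above the separated molecules. The Grimme version on the same reference is a 38.3 kcal/mol barrier at ωB97M-V/def2-TZVP//B3LYP-D3(BJ)/def2-SVP in the gas phase, in free energy (low modes after Grimme, 1 M), above the separated molecules.

Next question: where does the count start? The two partners also form a complex, and that minimum is a starting point of its own. Counted from there, the step has a 27.8 kcal/mol barrier at ωB97M-V/def2-TZVP//B3LYP-D3(BJ)/def2-SVP in the gas phase, in electronic energy, above the complex of the two partners. The matching free-energy entry is a 31.1 kcal/mol barrier at ωB97M-V/def2-TZVP//B3LYP-D3(BJ)/def2-SVP in the gas phase, in free energy (low modes after Grimme, 1 M), above the complex of the two partners.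

How far apart do the two zeros lie? Counted from the complex of the two partners the barrier in electronic energy at B3LYP-D3(BJ)/def2-SVP in the gas phase is 6.1 kcal/mol higher than counted from the separated molecules. The depth of the complex is no sharp number here: in a double-zeta basis close partners borrow each other's basis functions, and that lowers both the complex and the transition state by a few kcal/mol against the separated molecules.

Last, the far end of the path.

The step has a reaction energy of -18.7 kcal/mol at ωB97M-V/def2-TZVP//B3LYP-D3(BJ)/def2-SVP in the gas phase, in electronic energy, between the minima at the two ends of the path.

The step shows a reaction energy of -15.1 kcal/mol at B3LYP-D3(BJ)/def2-SVP in the gas phase, in electronic energy, between the minima at the two ends of the path.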